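How does the ketene `O=C=CBr` add to the aldehyde `COCCC=O`, and what does the path between them look like?

Start with what the drawing tells you. In `O=[C:7]=[CH:6]Br`, C6 carries the bromine and one hydrogen and is doubly bonded to C7, and C7 bears the ketene oxygen. In `COCC[CH:1]=[O:2]`, C1 is the aldehyde carbon: it carries one hydrogen and the chain that ends in the methoxy group, and it is doubly bonded to O2. The product `COCC[C@H:1]1[O:2][C:7](=O)[C@@H:6]1Br` holds a four-membered ring. Its members are C1, C6, C7 and O2, with the bromine still on C6 and the chain still on C1. Two bonds form, C6-C1 and C7-O2. C6-C7 drops to a single bond, and C1-O2 drops to a single bond.

From these structures one would expect the polarity of the partners to stage the two bond formations. The forecaster reasoned that C7 would be strongly electrophilic and that the bromine would make it hungrier still. It reasoned that O2 would be the natural nucleophile and should attack C7 first. C1 should then turn cationic and C6 carbanionic, the forecaster argued. C6 was expected to swing in to C1 only once the oxygen-carbon contact was well developed. The forecaster concluded that the path would run in two stages over one saddle point. It judged that the transition state would be central. The forecaster thought that the weak nucleophile would keep the barrier up and that the bromine would lower it somewhat.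

Now let us walk along the path from the reactant end. To do so we need a common footing: what follows is electronic energy at B3LYP-D3(BJ)/def2-SVP in the gas phase wherever nothing else is named, with each barrier counted from the complex of the two partners. One more convention, for the bonds: by bond order is meant the Wiberg bond order in the IAO basis, by charge the IAO charge.

Stop on the climb and look at the two distances between the partners, C6-C1 and C7-O2. 24% into the stretch of the path in which the bonds change, the electronic energy at B3LYP-D3(BJ)/def2-SVP in the gas phase stands at 18.4 kcal/mol above the complex of the two partners; C6-C1 is 2.41 Å long (bond order 0.17), C7-O2 is 1.88 Å long (0.31).

Next comes the top of the climb. Where along the stretch does it lie? The transition state comes at 32% of the stretch of the path in which the bonds change. On its position, the blind forecast that the transition state would be central does not hold: judged by how far the bond changes have come, the transition state is early.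

How high is that saddle point? The calculation arrives at a barrier of 19.7 kcal/mol in electronic energy above the complex of the two partners at B3LYP-D3(BJ)/def2-SVP in the gas phase. Right beside it comes a barrier of 22.5 kcal/mol in electronic energy above the complex of the two partners at ωB97M-V/def2-TZVP//B3LYP-D3(BJ)/def2-SVP in the gas phase. As for the height, the blind forecast of 29.0 kcal/mol for the barrier in electronic energy above the complex of the two partners at B3LYP-D3(BJ)/def2-SVP in the gas phase came out 9.3 kcal/mol too high.

Beyond the saddle point the path runs on to the product end, and the same two bonds are the ones to read again. 99% into the stretch of the path in which the bonds change, the electronic energy at B3LYP-D3(BJ)/def2-SVP in the gas phase stands at 13.3 kcal/mol below the complex of the two partners; C6-C1 is 1.62 Å long (bond order 0.93), C7-O2 is 1.38 Å long (0.98).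

Now you can ask about the course of the whole change. Do the two new bonds change together or one after the other? The blind forecast that C7-O2 would change before C6-C1 along the path has the numbers leaning for it: they put C7-O2 ahead, though not by enough on every measure for a firm call. And how many stages does the path have? The forecast that the path would run in two stages does not hold: along the path the bonds change in one stage.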